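The ring of atoms in which the bonds change is assembled from a three-atom chain and the two carbons of a triple bond, in the reaction drawn here with its labels: `CC(C)(C)[CH:6]=[N+:5]=[N-:1].FC(F)[C:8]#[CH:4]>>CC(C)(C)[C@H:6]1[N:5]=[N:1][CH:4]=[C:8]1C(F)F`. At the saddle point the reacting atoms C6, N5, N1, C4 and C8 form a ring of five atoms. The step drawn here, read from left to right, is a 1,3-dipolar cycloaddition of a diazo compound to an alkyne.

The diazo compound `CC(C)(C)[CH:6]=[N+:5]=[N-:1]` holds the chain C6, N5, N1. C6 carries one hydrogen and a tert-butyl group. N5 bears the formal positive charge and N1, the end of the chain, bears the formal negative charge; neither nitrogen carries a substituent. The alkyne `FC(F)[C:8]#[CH:4]` has its triple bond between C4 and C8. C4 is the terminal carbon and carries one hydrogen. C8 carries the difluoromethyl group, whose carbon holds two fluorine atoms and one hydrogen.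

Two bonds form. C6-C8 joins the substituted carbon of the diazo compound to the substituted carbon of the alkyne. N1-C4 joins the end of the chain to the terminal carbon of the alkyne. The drawn structures show no bond that breaks outright, and no hydrogen moves from one atom to another. C6-N5 drops to a single bond. C8-C4, drawn triple in the alkyne, stands as a double bond in the product `CC(C)(C)[C@H:6]1[N:5]=[N:1][CH:4]=[C:8]1C(F)F`. N5-N1 is drawn double in the diazo compound and double in the product.

The product is a ring that runs C6, N5, N1, C4, C8 and back to C6, and as drawn it carries no formal charge. C6 is now bonded to N5, to C8, to the central carbon of the tert-butyl group and to its hydrogen, and the drawing gives it a defined configuration. C8 keeps the difluoromethyl group, and C4 keeps its hydrogen and is bonded to N1. The tert-butyl group and the difluoromethyl group therefore stand on neighbouring ring atoms, C6 and C8, and the two nitrogens lie between C6 and C4.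

Counted from the complex of the two partners, the energies are electronic, at B3LYP-D3(BJ)/def2-SVP in the gas phase; how far a bond has come is measured by the share made of its change in Wiberg bond order from end to end of the path. The barrier comes to 12.0 kcal/mol, the reaction energy to -53.7 kcal/mol. The saddle point in numbers: C6-C8 2.31 Å (bond order 0.28) and N1-C4 2.29 Å (bond order 0.26). The 277 steps of its class, computed alike, have a median of 26% for how far the two forming bonds have come at the saddle point, and eight of ten lie between 23% and 29%; here it is 25% on the mean: this step lies inside that span. Halved at the median of their reaction energies, -44.4 kcal/mol, these steps show a median of 25% at the saddle points of the more downhill half and of 28% in the other half: in this class the bonds have come less far at the saddle points of the more downhill steps; this step is of the more downhill half. Its class beside two others computed alike, in the order of their median reaction energies; each gives that median and the median of how far the bonds have come at the saddle points: this step's class, 277 steps: -44.4 kcal/mol, 26%; an uncatalysed four-centre hydrosilylation of carbon dioxide, 44 steps: -12.1 kcal/mol, 49%; a [2+2] cycloreversion of a beta-lactam to an alkene and an isocyanate, 36 steps: +13.8 kcal/mol, 66%. On a next step of this step's class allow for 3 points to either side of the class's median: eight of ten or more of its steps lie within that; less far the more downhill that next step is.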